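What did the forecaster have in hand? It had the structures, the bonds that change, the level, the medium and the question, and it saw no number of the calculation. The step as drawn is `C=C[N:3]=[N+:4]=[N-:8].N#CC[C:7]1=[CH:1]CCCC1>>C=C[N:3]1[N:4]=[N:8][C@@H:1]2CCCC[C@:7]12CC#N`. As drawn, from left to right, this step is a 1,3-dipolar cycloaddition of an azide to an alkene. Partner A is `C=C[N:3]=[N+:4]=[N-:8]`, which bears N3, N4 and N8, and partner B is `N#CC[C:7]1=[CH:1]CCCC1`, which bears C1 and C7.

What can be read from the drawing alone? N3 carries the vinyl group, N4 stands in the middle of the azide chain, and N8 is its terminal nitrogen. C7 belongs to the six-membered ring and carries the cyanomethyl group. C1 is its ring neighbour and bears one hydrogen, and C7-C1 is the double bond of that ring. The new bonds are N3-C7 and N8-C1, and they close a five-membered ring on the six-membered one. The drawing leaves open the height of the barrier and the shape of the transition state, and the forecast deserves a hearing on both before any number enters.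

From these structures the forecaster judged the electronic matching between the partners to be weak. The forecaster reasoned that the barrier would rest on two costs: distorting the azide into a bent geometry and losing freedom on bringing two molecules together. That second penalty should be large in free energy. It guessed one figure for the barrier from those costs. The forecaster thought the two forming bonds would be unequal. N8-C1 should be the shorter one, with terminal N8 meeting plain C1. N3-C7 should be the longer one, with C7 flanked by the cyanomethyl group and the ring. The forecaster concluded that the transition state would be central, with both bonds still beyond their final lengths and the alkene already pyramidalized.

Now to what has to be known, one thing at a time. Does the path pause anywhere on its way? The path runs in one stage.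

Then the geometry of the saddle point. How long is the bond forming at C7? The optimised structure has N3-C7 measuring 2.17 Å at the transition state. The forecast of 2.35 Å for N3-C7 turned out 0.18 Å too long. And at the other terminus? The same structure has N8-C1 measuring 2.09 Å. The forecast of 2.10 Å for N8-C1 turned out 0.01 Å too long, which counts as a hit. What yardstick do these lengths need? The closed ring has N3-C7 measuring 1.47 Å at the product end of the path and N8-C1 measuring 1.49 Å.

How much bond exists at those distances is a second question, and it needs a second measure. The bond orders are of Wiberg's kind, in the IAO basis and the charges are IAO charges, at B3LYP-D3(BJ)/def2-SVP. The forming bonds carry an N3-C7 bond order of 0.30 at the transition state and an N8-C1 bond order of 0.40. N3-C7 has covered 32% of the way to its product bond order, and N8-C1 has covered 41% of the way to its product bond order. The two forming bonds have made 36% of their change in bond order on average. What of the bonds already in place on each side? They carry an N3-N4 bond order of 1.36, a C7-C1 bond order of 1.46 and an N4-N8 bond order of 2.07. How evenly do the two new bonds share the work? The measure of that is a synchronicity of 0.88 at the transition state. The remaining question on this geometry is its place along the path. The blind forecast that the transition state would be central does not hold: the transition state is early.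

Does electron density pass from one molecule to the other on the way there? Partner B has given up 0.12 e of charge at the transition state, and partner A has taken up 0.12 e of charge at the transition state. Does that show at the atoms that bond? The path carries a charge of -0.26 e on N3 at the reactant end of the path and then a charge of -0.20 e on N3 at the transition state. For C7 it carries a charge of 0.01 e on C7 at the reactant end of the path and then a charge of 0.07 e on C7 at the transition state. Which pair of frontier orbitals stands closer? The gap from the HOMO of partner A to the LUMO of partner B at B3LYP-D3(BJ)/def2-SVP, 6.6 eV, is larger than the gap from the HOMO of partner B to the LUMO of partner A at B3LYP-D3(BJ)/def2-SVP, 5.9 eV.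

Now the cost. Energies enter from here, and energies are given in free energy (low modes after Grimme, 1 M) at M06-2X/def2-TZVP//B3LYP-D3(BJ)/def2-SVP in the gas phase and a barrier is counted from the separated molecules, unless something else is named. What does reaching this geometry demand of each molecule? The electronic distortion energy of partner B at B3LYP-D3(BJ)/def2-SVP in the gas phase, 10.4 kcal/mol, is smaller than that of partner A, 24.4 kcal/mol. Their contact at the saddle point brings an electronic interaction energy of -19.6 kcal/mol between the two distorted partners at the transition state at B3LYP-D3(BJ)/def2-SVP in the gas phase. Where does the step end? It closes with a reaction energy of -10.0 kcal/mol at M06-2X/def2-TZVP//B3LYP-D3(BJ)/def2-SVP in the gas phase, in free energy (low modes after Grimme, 1 M), between the separate, relaxed molecules of the two sides. What remains is the height of the pass. One figure for it is a barrier of 15.1 kcal/mol at B3LYP-D3(BJ)/def2-SVP in the gas phase, in electronic energy, above the separated molecules. The figure that answers the question posed at the start is a barrier of 37.7 kcal/mol at M06-2X/def2-TZVP//B3LYP-D3(BJ)/def2-SVP in the gas phase, in free energy (low modes after Grimme, 1 M), above the separated molecules. The blind forecast of 32.0 kcal/mol for the barrier in free energy (low modes after Grimme, 1 M) above the separated molecules at M06-2X/def2-TZVP//B3LYP-D3(BJ)/def2-SVP in the gas phase turned out 5.7 kcal/mol too low.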